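`C[O:7][CH3:5].N[CH:6]=[CH2:1]`

Look at the two reactions as drawn, and look at what sits on the reacting atoms. The ether `C[O:7][CH3:5]` is the same in both, with O7 bonded to the methyl carbon C5. The alkene partner has a terminal methylene carbon, C1, and an inner carbon, C6. What varies? Only the group on C6. In the amino member, `C[O:7][CH3:5].N[CH:6]=[CH2:1]>>C[O:7][CH:6](N)[CH2:1][CH3:5]`, a nitrogen is bonded directly to C6. In the aminooxy member, `C[O:7][CH3:5].NO[CH:6]=[CH2:1]>>C[O:7][CH:6](ON)[CH2:1][CH3:5]`, an oxygen is bonded to C6 and bears the nitrogen. The changed group thus stands on an atom that gains a bond. Between reactants and product C5-C1 forms, O7-C6 forms and C5-O7 breaks, and the reacting atoms form a ring of four atoms at the transition state.

What would you say with no computer at hand? The forecaster reasoned that C1 attacks the departing methyl group and that C6 has to carry positive charge until O7 arrives. It reasoned that a nitrogen directly on C6 would donate strongly into the alkene and would stabilise that charge. An oxygen on C6 should donate more weakly, and the forecaster thought that its nitrogen neighbour pulls on it further. The forecaster expected the amino member to have the clearly lower barrier, with a gap typical for such a swap of donors.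

Before any energy, the convention: the level is B3LYP-D3/TZVP in the gas phase and the energies are given in electronic energy, unless something else is named; a barrier is counted from the separate reactants, each as the data set optimised it on its own. The energies are the RGD1 data set's own, at B3LYP-D3/TZVP; the set assigned each saddle point to its reaction with a trained classifier and reports no path followed from any of them at a DFT level; bond orders and charges are ours, at B3LYP-D3(BJ)/def2-SVP on the data set's geometries. On which member comes first, the blind forecast that the amino member would have the lower barrier holds: the barrier in electronic energy at B3LYP-D3/TZVP in the gas phase (above the separate reactants, each as the data set optimised it on its own) for the amino member, 74.6 kcal/mol, is lower than that for the aminooxy member, 76.6 kcal/mol. As for the size of the difference, the blind forecast of 6.0 kcal/mol for the gap by which the amino member would lie below the other, both barriers taken in electronic energy at B3LYP-D3/TZVP in the gas phase (above the separate reactants, each as the data set optimised it on its own), came out 4.0 kcal/mol too large. Set side by side, the barrier in electronic energy at B3LYP-D3/TZVP in the gas phase (above the separate reactants, each as the data set optimised it on its own) of the aminooxy member lies 2.0 kcal/mol above that of the amino member.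

Now look at each saddle point, bond by bond. The group stands on C6. The bond to ask about at once is O7-C6, and here O7-C6 at the transition state of the amino member, 2.18 Å, is longer than that bond at the transition state of the aminooxy member, 1.75 Å. What about the methyl carbon's new bond? The optimised structures show that C5-C1 at the transition state of the amino member, 2.23 Å, is shorter than that bond at the transition state of the aminooxy member, 2.40 Å.

How far have the bonds changed? A word on the measure: bond orders are Wiberg bond orders in the IAO basis, at B3LYP-D3(BJ)/def2-SVP on the data set's geometries. Within each member you can compare the two bonds at O7: at the transition state of the amino member, C5-O7 is further along than O7-C6, while at the transition state of the aminooxy member, C5-O7 and O7-C6 are about equally far along. Averaged over the bonds, the mean share of their change in bond order that the three forming and breaking bonds have made at the transition state of the amino member, 41%, is smaller than that at the transition state of the aminooxy member, 51%. On the position, the transition state is central in both members. How evenly do the bonds change? In the calculation the synchronicity at the transition state of the aminooxy member, 0.94, is larger than that at the transition state of the amino member, 0.82. For the product side, the reaction energy in electronic energy at B3LYP-D3/TZVP in the gas phase (between the molecules of the two sides, each as the data set optimised it on its own) for the aminooxy member, -29.7 kcal/mol, is lower than that for the amino member, -26.2 kcal/mol.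

That leaves the breaking bond, where C5-O7 at the transition state of the amino member, 2.06 Å, is longer than that bond at the transition state of the aminooxy member, 1.98 Å. Does the C5-O7 distance go along with the barrier here? In this pair the lower barrier in electronic energy at B3LYP-D3/TZVP in the gas phase goes with the longer C5-O7 distance at the transition state. A second calculation, at the more reliable ωB97M-V/def2-TZVP//B3LYP-D3(BJ)/def2-SVP and with each molecule at its lowest located minimum, gives barriers of 82.1 kcal/mol for the amino member and 81.1 kcal/mol for the aminooxy member. By those values the two barriers are too close to rank.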